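What did the forecaster have to look at? Only the drawn structures, the bonds that change, the method and the questions. No length, no energy, no bond order from any calculation. I take the same position and read the drawing myself.

The reactant is `[H]/N=[CH:6]/C/[N:9]=[C:5](\N)O`. C6 is an imine carbon and it carries H6. One methylene group stands between C6 and N9. N9 is double bonded to C5, and C5 bears an amino group and a hydroxyl group. The product is `[H]/N=[C:6]1/C[N:9]1[CH:5](N)O`. I compare the two drawings. C6-N9 forms, and with the methylene carbon that makes a ring of three atoms. C6-H6 breaks. C5-H6 forms. C5-N9 drops to a single bond. The reacting atoms C6, N9, C5 and H6 make a ring of four at the saddle point. That much is plain reading.

Now the forecast. The forecaster reasoned that closing a three-membered ring with an exocyclic double bond should be costly. It reasoned, mistakenly, that the imine at C6 would give up its conjugation for no return: that imine has no conjugation to lose, since the methylene group cuts it off from the C5-N9 double bond. In the forecaster's view the amino and hydroxyl groups would make C5 a poor place for a hydride-like hydrogen to land. The forecaster pictured H6 held in a bent bridge between two carbons with only N9 between them. All of this should make for a difficult step. The forecaster expected the product to lie above the reactant, and it reasoned that the transition state should therefore be late. The hydrogen should then stand nearer to C5 than to C6, with both of its bonds stretched.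

I commit to that as the expectation and turn to the geometry. The saddle point shows C5-H6 at 1.29 Å and C6-N9 at 2.50 Å and C6-H6 at 1.60 Å at the transition state. Next I want bond orders, and one convention is needed for them: by bond order is meant the Wiberg bond order in the IAO basis, by charge the IAO charge, at B3LYP-D3(BJ)/def2-SVP on the data set's geometries. For the hydrogen, the calculation gives C5-H6 with a bond order of 0.56 at the transition state and C6-H6 with a bond order of 0.33. For the ring closure it gives C6-N9 with a bond order of 0.17. On how far the two bonds to H6 have come: C5-H6 stands at 61% of its change in bond order, and C6-H6 stands at 65% of its change in bond order. On the ring bond: C6-N9 stands at 14% of its change in bond order. Over the set, the three forming and breaking bonds have made 47% of their change in bond order on average.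

Now the energies. A convention again: the level is B3LYP-D3/TZVP in the gas phase and the energies are given in electronic energy, unless something else is named; a barrier is counted from the reactant as the data set optimised it on its own. The energies are the RGD1 data set's own, at B3LYP-D3/TZVP; the set assigned the saddle point to this reaction with a trained classifier and reports no path followed from it at a DFT level; bond orders and charges are ours, at B3LYP-D3(BJ)/def2-SVP on the data set's geometries. For the forward direction the calculation gives a barrier of 69.3 kcal/mol in electronic energy at B3LYP-D3/TZVP in the gas phase (above the reactant as the data set optimised it on its own). Between the two sides it gives a reaction energy of 27.2 kcal/mol in electronic energy at B3LYP-D3/TZVP in the gas phase (between the molecules of the two sides, each as the data set optimised it on its own). For the way back it gives a reverse barrier of 42.1 kcal/mol in electronic energy at B3LYP-D3/TZVP in the gas phase (above the product as the data set optimised it on its own).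

I go through the guesses one at a time. On the height: the blind forecast of 68.0 kcal/mol for the barrier in electronic energy at B3LYP-D3/TZVP in the gas phase (above the reactant as the data set optimised it on its own) came out 1.3 kcal/mol too low, which counts as a hit. On the forming bond to hydrogen: the blind forecast of 1.36 Å for C5-H6 at the transition state came out 0.07 Å too long, which counts as a hit. On the breaking bond to hydrogen: the forecast of 1.46 Å for C6-H6 came out 0.14 Å too short, which counts as a hit. On the position of the saddle point: the blind forecast that the transition state would be late does not hold: this is a central transition state.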